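Two molecules, and two ways to join them. `FC(F)(F)[C:5]#[N+:3][O-:6]` is a nitrile oxide: a chain of C5, N3 and O6, with a trifluoromethyl group on C5. `C[C:8]1=[CH:1]CCCC1=O` is a six-membered ring ketone with a double bond between C8 and C1. C8 bears a methyl group and is joined to the ketone carbon, while C1 bears a hydrogen and is joined to a ring methylene. The chain has two ends, C5 and O6, and the double bond has two ends, C8 and C1. Each end of the one has to bond to an end of the other, and there are two ways to pair them.

On path 1 the reaction is `FC(F)(F)[C:5]#[N+:3][O-:6].C[C:8]1=[CH:1]CCCC1=O>>C[C@:8]12C(=O)CCC[C@H:1]1[O:6][N:3]=[C:5]2C(F)(F)F`. Here C5-C8 forms and O6-C1 forms. The carbon of the chain lands on the methyl-bearing carbon and the oxygen lands on the carbon with the hydrogen, giving `C[C@]12C(=O)CCC[C@H]1ON=C2C(F)(F)F`. On path 2 the pairs are swapped: `FC(F)(F)[C:5]#[N+:3][O-:6].C[C:8]1=[CH:1]CCCC1=O>>C[C@@:8]12C(=O)CCC[C@@H:1]1[C:5](C(F)(F)F)=[N:3][O:6]2`. Here C5-C1 forms and O6-C8 forms. The oxygen now sits on the methyl-bearing carbon, next to the ketone, and the product is `C[C@:8]12[O:6][N:3]=[C:5](C(F)(F)F)[C@H:1]1CCCC2=O`. Either way a new five-membered ring is fused to the six-membered ring, C8-C1 drops to a single bond, and C5-N3 drops from a triple to a double bond. At the transition state of each path, the reacting atoms form a ring of five atoms.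

For anyone choosing between these two isomers, three things are open. How far along are the new bonds at each transition state, and do the two bonds of a pair move in step? How high is each barrier above the two separate molecules? And does one path stand apart from the other?

Bonds first. Here the bond orders are of Wiberg's kind, in the IAO basis, at B3LYP-D3(BJ)/def2-SVP. Take path 1 at its saddle point: C5-C8 has made 28% of its change in bond order at the transition state of path 1, and O6-C1 has made 24% of its change in bond order. For that pair, the two forming bonds have made 26% of their change in bond order on average. Path 2 joins the atoms the other way round: C5-C1 has made 31% of its change in bond order at the transition state of path 2, and O6-C8 has made 16% of its change in bond order. Over this pair, the two forming bonds have made 24% of their change in bond order on average.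

Now the climb from the two separate molecules to each of these structures. For the heights, what follows is electronic energy at ωB97M-V/def2-TZVP on geometries from B3LYP-D3(BJ)/def2-SVP in the gas phase wherever nothing else is named, with each barrier counted from the separated molecules. Set side by side, the barrier in electronic energy above the separated molecules at ωB97M-V/def2-TZVP//B3LYP-D3(BJ)/def2-SVP in the gas phase on path 1, 11.3 kcal/mol, and that on path 2, 10.7 kcal/mol, are about the same. As a gap, the barrier in electronic energy above the separated molecules at ωB97M-V/def2-TZVP//B3LYP-D3(BJ)/def2-SVP in the gas phase of path 2 and that of path 1 lie 0.6 kcal/mol apart, which counts as about the same. For a chemist weighing the two isomers, path 2 and path 1 lie too close to name a winner.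

What tells the two transition states apart? Start with the overall progress of the new bonds: the mean share of their change in bond order that the two forming bonds have made at the transition state of path 1, 26%, and that at the transition state of path 2, 24%, are about the same. And where along the way do these structures stand? The transition state is early in both paths. Then comes the balance between the two new bonds within one path, which the calculation expresses as a synchronicity: the synchronicity at the transition state of path 1, 0.92, is larger than that at the transition state of path 2, 0.69.

What about the far side of each path, the two fused products? Path 1 has a reaction energy of -51.2 kcal/mol in electronic energy between the separate, relaxed molecules of the two sides at ωB97M-V/def2-TZVP//B3LYP-D3(BJ)/def2-SVP in the gas phase on path 1. Path 2 has a reaction energy of -52.2 kcal/mol in electronic energy between the separate, relaxed molecules of the two sides at ωB97M-V/def2-TZVP//B3LYP-D3(BJ)/def2-SVP in the gas phase on path 2.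

A last pair of barriers comes from the method that supplied the geometries: the barrier in electronic energy above the separated molecules at B3LYP-D3(BJ)/def2-SVP in the gas phase on path 2, 4.8 kcal/mol, is lower than that on path 1, 6.1 kcal/mol.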